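The bonds to be made and broken can be read off the labelled reaction: `C1CO[B:6]([CH2:2][CH:7]=[CH2:5])O1.[CH2:8]=[O:3]>>C1CO[B:6]([O:3][CH2:8][CH2:5][CH:7]=[CH2:2])O1`. As drawn, from left to right, this step is an allylboration of an aldehyde. C5-C8 forms between the end of the allyl chain and the aldehyde carbon, B6-O3 forms between boron and the aldehyde oxygen, and C2-B6 breaks. The molecule that carries the boron is an allylboronic ester of ethylene glycol: B6 stands in a five-membered ring with two oxygens and two methylene carbons, and its third bond goes to C2. The allyl chain runs from C2, a methylene group on boron, through C7, which bears one hydrogen, to C5, a methylene end double-bonded to C7. The aldehyde is formaldehyde: C8 bears two hydrogens and a double bond to O3, with no carbon group on it. In the product, C5-C7 drops to a single bond, C7-C2 rises to a double bond and O3-C8 drops to a single bond. Boron passes from C2 to O3, and O3 links B6 to a chain of four carbons, C8, C5, C7 and C2, with the double bond at its far end. At the saddle point the reacting atoms form a ring of six atoms, in a boat shape. No structure was relaxed in a solvent model: each such model acts on the gas-phase geometries as they are; the zero of every barrier is the separated molecules; every barrier here is an electronic energy at B3LYP-D3(BJ)/def2-SVP. This step has a barrier of 3.7 kcal/mol in the gas phase and one of 4.1 kcal/mol in a conductor-like polarizable continuum model of toluene; that makes a shift of +0.4 kcal/mol. Among the steps counted for the class, 56 in all, the shift of the barrier has +0.7 kcal/mol as its median and +0.4 kcal/mol to +1.3 kcal/mol as the span of eight in ten; this step belongs to those counted and lies at the lower edge of that span. Where a further step of this class comes in, add 0.7 kcal/mol to its barrier in the gas phase to estimate the one in the conductor-like model of toluene; that estimate has a margin of 0.6 kcal/mol, the farthest that the span runs from its median; the margin is on the shift alone, not on how true the continuum model is; with 0.6 kcal/mol of margin on 0.7 kcal/mol, eight cases of ten share the sign of the shift, while its size runs from +0.4 kcal/mol to +1.3 kcal/mol. This step's barrier by the rule is 3.7 kcal/mol plus 0.7 kcal/mol, which is 4.4 kcal/mol, and the calculation in the conductor-like model of toluene has 4.1 kcal/mol; the two lie 0.3 kcal/mol apart, inside the margin; without the 0.7 kcal/mol of the rule the gap is 0.4 kcal/mol.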